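`N#Cc1cccc([C:3]#[N+:8][O-:5])c1.COC[C:2]#[CH:6]>>COC[c:2]1[c:3](-c2cccc(C#N)c2)[n:8][o:5][cH:6]1`

`N#Cc1cccc([C:3]#[N+:8][O-:5])c1.C[C:2]#[CH:6]>>C[c:2]1[c:3](-c2cccc(C#N)c2)[n:8][o:5][cH:6]1`

Read from left to right, both reactions drawn here are of one class: each is a 1,3-dipolar cycloaddition of a nitrile oxide to an alkyne.

The single change between the two structures is the group on C2 of the alkyne: the methoxymethyl member has a methoxymethyl group there, and the methyl member has a methyl group. In the methoxymethyl member a methylene carbon links C2 to an ether oxygen, which in turn carries a methyl group; in the methyl member a lone methyl carbon is bonded to C2. Each alkyne is terminal: C2 and C6 are joined by a triple bond, and C6 carries a hydrogen. The other partner is the same molecule in both members, a nitrile oxide on a benzene ring. That ring has a cyano group meta to the ring carbon that bears C3. C3 is triple-bonded to N8, which has a formal positive charge, and N8 is bonded to O5, which has a formal negative charge. In both members two bonds form, C3-C2 and O5-C6, and none is drawn as breaking. The changed group stands on C2, an atom of the new bond C3-C2. Each product is an isoxazole, a ring of five atoms running C2, C3, N8, O5, C6, with no formal charges. C3-N8 and C2-C6, triple bonds in the reactants, are ring bonds in the product. In that ring C3 carries the cyano-substituted benzene ring, C2 carries the varied group, and C6 carries its hydrogen.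

The two barriers have the same kind of zero: the separated molecules; gaps of 1.0 kcal/mol or less are left uncalled; electronic energy and the gas phase apply to every barrier here; each structure is the one optimised at B3LYP-D3(BJ)/def2-SVP, whatever the level of its energy.

The methoxymethyl member's barrier stands at 17.3 kcal/mol and the methyl member's at 20.2 kcal/mol at M06-2X/def2-TZVP: the methoxymethyl member has the lower barrier, by 2.9 kcal/mol.

At ωB97M-V/def2-TZVP, the methoxymethyl member has a barrier of 13.5 kcal/mol and the methyl member one of 16.7 kcal/mol; between the two lies a gap of 3.2 kcal/mol, the methoxymethyl member being the lower.

Going from M06-2X/def2-TZVP to ωB97M-V/def2-TZVP, the barrier of the methoxymethyl member moves by -3.8 kcal/mol, that of the methyl member by -3.5 kcal/mol; the gap between the two, counted as the methyl member's barrier less the methoxymethyl member's, changes from +2.9 kcal/mol to +3.2 kcal/mol, by 0.3 kcal/mol.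

Over 343 counted pairs, made of 235 reactions of this class, a barrier's move has a median size of 3.1 kcal/mol, a gap's move one of 0.2 kcal/mol, and eight of ten gaps move by no more than 0.5 kcal/mol; of the 170 pairs whose gap is called at M06-2X/def2-TZVP, the order at ωB97M-V/def2-TZVP is the same in 153, the reverse in none and too close to call in 17; this pair is one of those counted.

As for a further pair of this class, the gap at ωB97M-V/def2-TZVP is estimated as the gap at M06-2X/def2-TZVP, plus or minus 0.5 kcal/mol in eight cases of ten; a barrier by itself moves by 3.1 kcal/mol in the median, at least twice as far as a gap (0.2 kcal/mol); these numbers are on the change of level alone, not on how true either level is.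

This pair's own move of the gap, 0.3 kcal/mol, lies within the 0.5 kcal/mol that covers eight cases of ten; the methoxymethyl member has the lower barrier at M06-2X/def2-TZVP and at ωB97M-V/def2-TZVP alike: the order holds.

How often such an estimate holds was counted on some computed cases of the class; for further cases it may hold less often.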